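We put the molecule on the board: `c1(nc(C(=O)[N:3]2[CH2:6][CH2:4][CH2:5][CH2:7][C@H:2]2[CH2:1]N)c(-c2ccc(F)cc2)s1)C`. We start at the methyl group on the thiazole ring and step across that ring to the carbon bearing the carbonyl, with the fluorophenyl group on its neighbouring carbon. The carbonyl carbon is bonded to N3, the nitrogen of the piperidine ring. From N3 we follow the ring through C2, which carries C1 and its amino group, then on through C7, C5, C4 and C6 back to N3. The part that moves is the ring chain C6-C4-C5-C7-C2-N3. What happens here is a piperidine ring passing out of its chair. In the chair, C1 on C2 is axial. The path starts from this chair, which need not be the lower one. The coordinates and energies were computed with a neural network potential named OrbMol v2. We take the forecast first, written from the drawing and the motion alone.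

The forecaster began at N3, reasoning that the acyl group held the nitrogen nearly planar and gave its bond to the carbonyl partial double-bond character, which pressed the amide's substituents against C2 and C6. An equatorial C1 on C2 would have run into the amide plane, so the forecaster took the chair with C1 axial as the favoured one, paying only for weak contacts with the ring hydrogens. Leaving the chair meant crossing a half-chair-like region with the torsions around C4, C5 and C7 eclipsed, the usual toll for a simple ring of this kind. The flattened nitrogen, the forecaster reasoned, already carried part of that distortion, which took a little off the cost, while the acyl group and the thiazole with its fluorophenyl neighbour added little direct resistance. The twist-boat was judged cheaper than usual, as the planar nitrogen eased torsional strain and a pseudo-axial C1 could stay clear of the amide while shedding the axial contacts. A hydrogen bond from the aminomethyl nitrogen to the carbonyl oxygen was weighed too, but the start probably enjoyed it as well.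

Now we turn to the calculation. The ring begins as a chair and ends as a twist-boat. At the top of the barrier the total pucker of the ring comes to 0.59 Å; it is 0.54 Å in the chair and 0.73 Å in the twist-boat. At the top of the barrier the sum of the three bond angles at N3 comes to 358°; it is about 360° in the chair and about 360° in the twist-boat. The measure is gas-phase electronic energy, from the starting minimum. We find a climb of 7.4 kcal/mol to the saddle point. A single initial conformer underlies the barrier. The guess for the barrier, 9.8 kcal/mol, came out 2.4 kcal/mol too high. The end lies 2.5 kcal/mol above the start. The guess of 3.5 kcal/mol for the end minus the start came out 1.0 kcal/mol too high. The potential stands in for ωB97M-V in def2-TZVPD. We read 4.9 kcal/mol for the reverse step off the same profile. This is the first leg of a ring inversion; the way on to the other chair was not computed.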